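Question: how high is the barrier of the step below at each of three levels of theory, and what does each level give for the reaction energy?

The reactant `C[C@H](CC#N)[c:9]1[n:6][s:2][c:5](=O)[o:1]1` is a five-membered ring made of C9, N6, S2, C5 and O1. C9 stands between N6 and O1 and carries the side chain, a carbon bearing a methyl group and a cyanomethyl arm. C5 stands between S2 and O1 and carries the exocyclic carbonyl oxygen. N6 and S2 are bonded to each other and carry no substituent.

The step as drawn is `C[C@H](CC#N)[c:9]1[n:6][s:2][c:5](=O)[o:1]1>>C[C@H](CC#N)[C:9]#[N+:6][S-:2].O=[C:5]=[O:1]`. As drawn, from left to right, this step is a loss of carbon dioxide from a 1,3,4-oxathiazol-2-one to a nitrile sulfide.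

Reading the two sides against each other, two ring bonds break, C9-O1 and S2-C5. C5-O1 rises to a double bond, and C5 and O1 leave as carbon dioxide with the exocyclic oxygen. C9-N6 is drawn as a triple bond in the product, where N6 bears a formal positive charge and S2 a formal negative charge. The side chain on C9 is drawn the same on both sides, cyano group included.

The saddle point and the minima on both sides were optimised at B3LYP-D3(BJ)/def2-SVP in the gas phase. Two further levels are single points on those geometries. What does each level give for the barrier, and what for the energy of the whole step?

For the energies here, barriers are counted from the reactant at its lowest located minimum; unless something else is named they are given in electronic energy, in the gas phase, at B3LYP-D3(BJ)/def2-SVP.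

The geometry's own level comes first, with a barrier in electronic energy above the reactant at its lowest located minimum at B3LYP-D3(BJ)/def2-SVP in the gas phase that comes to 34.4 kcal/mol. The step as a whole has a 17.3 kcal/mol reaction energy in electronic energy between the separate, relaxed molecules of the two sides at B3LYP-D3(BJ)/def2-SVP in the gas phase.

Next comes M06-2X/def2-TZVP. The single points there yield a barrier in electronic energy above the reactant at its lowest located minimum at M06-2X/def2-TZVP//B3LYP-D3(BJ)/def2-SVP in the gas phase that comes to 40.6 kcal/mol. Going from B3LYP-D3(BJ)/def2-SVP to M06-2X/def2-TZVP//B3LYP-D3(BJ)/def2-SVP, in electronic energy in the gas phase, raises the barrier, counted from the reactant at its lowest located minimum, by 6.2 kcal/mol. For the whole step, the calculation has a 19.6 kcal/mol reaction energy in electronic energy between the separate, relaxed molecules of the two sides at M06-2X/def2-TZVP//B3LYP-D3(BJ)/def2-SVP in the gas phase.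

The third level is PBE0-D3(BJ)/def2-SVP. Its single points yield a barrier in electronic energy above the reactant at its lowest located minimum at PBE0-D3(BJ)/def2-SVP//B3LYP-D3(BJ)/def2-SVP in the gas phase that comes to 40.5 kcal/mol. Going from B3LYP-D3(BJ)/def2-SVP to PBE0-D3(BJ)/def2-SVP//B3LYP-D3(BJ)/def2-SVP, in electronic energy in the gas phase, raises the barrier, counted from the reactant at its lowest located minimum, by 6.1 kcal/mol. The whole step there comes with a 24.3 kcal/mol reaction energy in electronic energy between the separate, relaxed molecules of the two sides at PBE0-D3(BJ)/def2-SVP//B3LYP-D3(BJ)/def2-SVP in the gas phase.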